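Notes to self on the fragmentation of `C#[C:5][C:6](C)(C)[NH:3][C:1](C)=O` into `C[C:6](C)=[NH:3]` and `C#[C:5][C:1](C)=O`. On seeing the structures, the forecaster thought of a four-centre exchange, with C1, N3, C6 and C5 closed into a small ring. The forecaster reasoned that exchanges of this type lack good orbital continuity and should therefore be very costly. It reasoned further that the stabilisation of the amide group would have to be given up, and that this should add to the cost. Against that, the forecaster argued that the alkynyl carbon should migrate fairly well, because an sp carbon could carry negative charge. The forecaster thought the two methyl groups on C6 would support iminium-like character there. It reasoned that the acyl carbon C1 should accept the alkynyl carbon readily. Weighing these, the forecaster concluded that the barrier should be very high all the same.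

For the geometry, the forecaster expected the amide bond to be substantially broken at the transition state. The new bond to C5 was expected to be only partly formed, and the forecaster thought the tight ring would limit its length. The forecaster judged that strongly stretched breaking bonds and a costly product side should make the transition state late.

What the drawn structures say by themselves: C1-C5 forms, C6-C5 breaks, N3-C1 breaks, and C6-N3 rises to a double bond. The reactant is one molecule, the product side is two.

The saddle point and the energies are the RGD1 data set's: electronic energies at B3LYP-D3/TZVP in the gas phase, each side as the set optimised it, each molecule on its own. The set assigned the saddle point to this reaction with a trained classifier and reports no path followed from it at a DFT level. Bond orders (Wiberg, IAO basis) and IAO charges are ours, at B3LYP-D3(BJ)/def2-SVP on the set's geometries.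

Geometry comes before energies in these notes. The ring of four reacting atoms at the saddle point has C1-C5 measuring 1.85 Å at the transition state. On that new carbon-carbon contact, the forecast of 2.00 Å for C1-C5 is 0.15 Å longer than the calculated value and counts as a hit. The amide bond is the next one to look at, and the optimised structure shows N3-C1 measuring 1.64 Å. The forecast of 2.10 Å for N3-C1 is 0.46 Å longer than the calculated value. For the remaining breaking bond the same structure has C6-C5 measuring 2.10 Å, with a bond order of 0.30 for C6-C5.

Now the bond orders, as shares of each bond's change between the reactant and the products. For the forming bond, C1-C5 has made 51% of its change in bond order. For the two breaking bonds, C6-C5 has made 70% of its change in bond order, and N3-C1 has made 33% of its change in bond order. Worth noting for later: at the transition state, C6-C5 is further along than N3-C1, and C1-C5 is further along than N3-C1 at the transition state. The bond that becomes the imine double bond carries a bond order of 1.29 for C6-N3 at the transition state. Averaged over the ring, the three forming and breaking bonds have made 51% of their change in bond order on average. As to where the saddle point sits between the two sides, the blind forecast that the transition state would be late does not hold: the saddle point is central.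

Energies go last. For the two products against the reactant, the data set has a reaction energy that comes to 28.2 kcal/mol. The back reaction faces a reverse barrier of 53.1 kcal/mol above the separate products. In the forward direction the calculation gives a barrier of 81.3 kcal/mol above the reactant. Concerning this height, the blind forecast of 88.0 kcal/mol for the barrier lies 6.7 kcal/mol over the calculated value.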